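I keep seeing different barriers quoted for one saddle point: which number is the barrier?

Start with the drawing, `c1n[cH:7][n:8][n:9][cH:1]1.C[C:4]#[C:3]Br>>C[c:4]1[cH:7]nc[cH:1][c:3]1Br.[N:9]#[N:8]`. The ring on the left has six members, three of them nitrogen, and the alkyne carries a methyl group at one end and bromine at the other. C1 bears a hydrogen and stands next to N9 and a ring carbon. C7 bears a hydrogen and stands between N8 and the ring nitrogen that has no label. C3 holds the bromine, and C4 holds the methyl group. Reading across the arrow, C1-C3 forms, C7-C4 forms, C1-N9 breaks and N8-C7 breaks. N9 and N8 leave as dinitrogen, and the new ring keeps the bromine and the methyl group on neighbouring carbons.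

The drawing leaves three things open. How high is the saddle point between these two ends? From which starting point is that height counted? How much does the height depend on the method?

As drawn, from left to right, this step is a Diels-Alder reaction of a triazine or pyridazine with an alkyne in which dinitrogen leaves in the same kinetic step. From the saddle point the path followed at this level leads down to the aromatic ring and dinitrogen and passes the bicyclic adduct's geometry without stopping at a minimum.

Every number below belongs to one saddle point, and the first of them needs a convention. Unless something else is named, barriers are counted from the separated molecules and given in electronic energy, in the gas phase, at ωB97M-V/def2-TZVP//B3LYP-D3(BJ)/def2-SVP. The calculation finds a 24.8 kcal/mol barrier above the separated molecules, in electronic energy at ωB97M-V/def2-TZVP//B3LYP-D3(BJ)/def2-SVP in the gas phase.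

The two molecules can also sit together as a complex, and that minimum at the reactant end of the path is a second starting point. Counted from there, the same saddle point carries a 29.7 kcal/mol barrier above the complex of the two partners, in electronic energy at ωB97M-V/def2-TZVP//B3LYP-D3(BJ)/def2-SVP in the gas phase.

How far apart do the two zeros lie on the level that built the structures? Counted from the complex of the two partners the barrier in electronic energy at B3LYP-D3(BJ)/def2-SVP in the gas phase is 6.8 kcal/mol higher than counted from the separated molecules. The depth of the complex is no sharp number here: in a double-zeta basis close partners borrow each other's basis functions, and that lowers both the complex and the transition state by a few kcal/mol against the separated molecules.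

Now keep the geometries and change only the method for the energy: what does each one give? One set of structures, the saddle point and the minima on both sides as optimised at B3LYP-D3(BJ)/def2-SVP, gives a barrier in electronic energy above the separated molecules in the gas phase of 20.9 kcal/mol at B3LYP-D3(BJ)/def2-SVP, 28.6 kcal/mol at B3LYP/6-31G(d), 25.5 kcal/mol at M06-2X/def2-TZVP, 20.4 kcal/mol at PBE0-D3(BJ)/def2-TZVP and 24.8 kcal/mol at ωB97M-V/def2-TZVP.

Next come the shifts, one method at a time. Taking them in turn, set against B3LYP-D3(BJ)/def2-SVP, B3LYP/6-31G(d)//B3LYP-D3(BJ)/def2-SVP raises the barrier, counted from the separated molecules, by 7.7 kcal/mol; both barriers are in electronic energy in the gas phase. Then, set against B3LYP-D3(BJ)/def2-SVP, M06-2X/def2-TZVP//B3LYP-D3(BJ)/def2-SVP raises the barrier, counted from the separated molecules, by 4.6 kcal/mol; both barriers are in electronic energy in the gas phase. And set against B3LYP-D3(BJ)/def2-SVP, PBE0-D3(BJ)/def2-TZVP//B3LYP-D3(BJ)/def2-SVP moves the barrier, counted from the separated molecules, by 0.5 kcal/mol: the two values count as about the same; both barriers are in electronic energy in the gas phase.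

Where does the step lead? The path closes with a reaction energy of -103.1 kcal/mol between the minima at the two ends of the path, in electronic energy at ωB97M-V/def2-TZVP//B3LYP-D3(BJ)/def2-SVP in the gas phase. Beside it stands a reaction energy of -99.4 kcal/mol between the minima at the two ends of the path, in electronic energy at B3LYP-D3(BJ)/def2-SVP in the gas phase.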